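The reaction as drawn is `CCO/[C:6]([CH3:7])=[CH:5]/[CH:3]=[O:1]>>CCO[C:6](=[CH2:7])/[CH:5]=[CH:3]\[OH:1]`. In the reactant, C6 carries an ethoxy group and the methyl carbon C7, and it is double-bonded to C5. C5 bears one hydrogen and is joined to C3, the carbon of the carbonyl group, which also bears one hydrogen. The carbonyl oxygen O1 and the methyl carbon C7 stand at the two ends of the chain C7, C6, C5, C3, O1.

As drawn, from left to right, this step is a [1,5] sigmatropic shift of hydrogen from a methyl group, cis to the carbonyl group, to the oxygen of an enone or enal, giving a dienol.

The hydrogen in question is H7, one of the three on C7. The H7-C7 bond breaks and the H7-O1 bond forms. C7-C6 rises to a double bond, and so does C5-C3. C6-C5 drops to a single bond, and so does C3-O1. The product is a dienol: O1 now bears the former H7 as a hydroxyl group on C3, and C7 is a methylene end with two hydrogens.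

Harmonic frequencies, geometries and energies all come from B3LYP-D3(BJ)/def2-SVP; an ideal gas, 1 atm, 298.15 K; both barriers are heights above the reactant at its lowest located minimum; throughout this class one molecule passes through the saddle point. From electronic to Gibbs free energy a barrier adds three changes: zero-point energy, thermal enthalpy, and entropy times minus the temperature. A correction of -1.4 kcal/mol leads from this step's barrier of 28.3 kcal/mol in electronic energy to 26.9 kcal/mol in free energy. The corrections of 225 counted steps of the class have a median of -1.6 kcal/mol; four fifths lie from -2.0 kcal/mol to -1.2 kcal/mol; the step told here lies inside that range. For a further step of the class: its electronic barrier less 1.6 kcal/mol, margin 0.4 kcal/mol: enough in at least four of five counted steps. Checked on this step itself: 26.7 kcal/mol from the rule, 26.9 kcal/mol from the calculation, a distance of 0.2 kcal/mol, inside the margin.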